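`N[N:8](O)[C:5](=[O:4])[CH:6]=[CH2:9]`

A: Start with the bonds. N8-C9 forms and N8-C5 breaks. N8, which carries an amino group and a hydroxyl group, leaves the carbonyl carbon C5 and arrives at the terminal methylene carbon C9.

B: Write both ends down for me.

A: The reactant is `N[N:8](O)[C:5](=[O:4])[CH:6]=[CH2:9]` and the product is `N[N:8](O)[CH2:9][CH:6]=[C:5]=[O:4]`. In the drawn structures C6-C9 drops to a single bond and C5-C6 rises to a double bond. C5 then holds two double bonds, one to C6 and one to O4.

B: What ring do the reacting atoms make at the saddle point?

A: N8, C5, C6 and C9 make a ring of four atoms there. O4 stands outside it, and the bond C5-O4 is among those that change.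

B: Then the questions. How high is the barrier, and how does its value differ from level to level? What does the product cost against the reactant?

A: The convention comes ahead of any number: energies are given in electronic energy at B3LYP-D3(BJ)/def2-SVP in the gas phase, unless something else is named, and a barrier is counted from the minimum at the reactant end of the path. The saddle point and the minima on both sides were optimised at B3LYP-D3(BJ)/def2-SVP, and every other level is a single point on those geometries.

B: Give me the geometry's own level, then.

A: For the shift of N8 the calculation finds a barrier of 55.4 kcal/mol in electronic energy above the minimum at the reactant end of the path at B3LYP-D3(BJ)/def2-SVP in the gas phase. Across the step it has a 17.7 kcal/mol reaction energy in electronic energy between the minima at the two ends of the path at B3LYP-D3(BJ)/def2-SVP in the gas phase.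

B: Next level by name?

A: The single points yield a barrier of 56.6 kcal/mol in electronic energy above the minimum at the reactant end of the path at M06-2X/def2-TZVP//B3LYP-D3(BJ)/def2-SVP in the gas phase. As for the shift, set against B3LYP-D3(BJ)/def2-SVP, M06-2X/def2-TZVP//B3LYP-D3(BJ)/def2-SVP raises the barrier, counted from the minimum at the reactant end of the path, by 1.3 kcal/mol, both in electronic energy in the gas phase. The two ends are separated by a 12.9 kcal/mol reaction energy in electronic energy between the minima at the two ends of the path at M06-2X/def2-TZVP//B3LYP-D3(BJ)/def2-SVP in the gas phase.

B: And the remaining level?

A: There the same saddle point comes with a barrier of 55.5 kcal/mol in electronic energy above the minimum at the reactant end of the path at ωB97M-V/def2-TZVP//B3LYP-D3(BJ)/def2-SVP in the gas phase. The step itself has a 13.2 kcal/mol reaction energy in electronic energy between the minima at the two ends of the path at ωB97M-V/def2-TZVP//B3LYP-D3(BJ)/def2-SVP in the gas phase.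

B: And its shift?

A: Set against B3LYP-D3(BJ)/def2-SVP, ωB97M-V/def2-TZVP//B3LYP-D3(BJ)/def2-SVP moves the barrier, counted from the minimum at the reactant end of the path, by 0.1 kcal/mol, which counts as about the same, both in electronic energy in the gas phase.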